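Straight off the drawing, `C[C:8](=[O:2])[N-:6][N+:3]#[C:1]C(F)(F)F>>C[c:8]1[o:2][c:1](C(F)(F)F)[n:3][n:6]1`, C1 bears a trifluoromethyl group and is joined to N3 by a triple bond. O2 is a carbonyl oxygen on C8, and C8 bears a methyl group as its third neighbour, with N6 as the other one. N6 stands between C8 and N3 and carries no hydrogen. N3 has just two neighbours, N6 and C1. Note for later: the reactant is an open chain, running from the methyl group through C8, N6, N3 and C1 to the trifluoromethyl group. It has two formal charges side by side, minus on N6 and plus on N3, and is neutral overall. The new bond is C1-O2: the carbonyl oxygen bonds to the carbon at the far end of the chain, and that joins O2, C8, N6, N3 and C1 into a ring. In the same step C8-O2 drops to a single bond, N6-C8 rises to a double bond, and C1-N3 goes from triple to double. The product is a five-membered ring with no formal charges left.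

A card (the numbers of one class's reactions, counted together) of this reaction's class rests on 36 reactions that we have computed ourselves; each is, as drawn, a ring closure of an N-acyl nitrile imine to a 1,3,4-oxadiazole; all of them start from a nitrile imine with a carbon-bound group on the nitrile carbon and an acyl, methoxycarbonyl, dimethylcarbamoyl or (methylthio)carbonyl group on the end nitrogen. Electronic energies throughout, at ωB97M-V/def2-TZVP//B3LYP-D3(BJ)/def2-SVP in the gas phase; barriers are measured from the minimum at the reactant end of the path. From 4.8 kcal/mol to 5.7 kcal/mol run the middle eight tenths of the card's barriers; the median of all is 5.1 kcal/mol. With each member left out in turn, the median of the others misses its barrier by 0.4 kcal/mol on the mean and comes within two kcal/mol for 100% of them. This reaction's own estimate, made without it, is 5.1 kcal/mol. This reaction's own calculation finds a barrier of 6.3 kcal/mol. This barrier lies over the upper end of the span in which eight of ten of the card's barriers lie. The estimate stands 1.2 kcal/mol too low, which is larger than the 0.4 kcal/mol that the card errs by on the mean. At the saddle point, C1-O2 spans 2.28 Å to 2.31 Å over the card's middle eight tenths, is estimated at 2.30 Å and calculated at 2.30 Å.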